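The bonds to be made and broken are read from the labelled reaction `CCC(=O)[N-:9][N+:5](C)=[CH2:7].c1coc([C:1]#[CH:2])n1>>CCC(=O)[N:9]1[N:5](C)[CH2:7][CH:2]=[C:1]1c1ncco1`.

As drawn, from left to right, this step is a 1,3-dipolar cycloaddition of an azomethine imine to an alkyne.

Two new bonds stand on the product side, C7-C2 and N9-C1, and in the drawing no atom leaves a partner. The azomethine imine `[CH2:7]=[N+:5](C)[N-:9]C(=O)CC` is an open chain of three reacting atoms, N9, N5 and C7. N9 carries the formal negative charge and a propanoyl group, bound through its carbonyl carbon. N5 carries the formal positive charge and a methyl group, and it is double-bonded to C7, a methylene end with two hydrogens. The alkyne `[CH:2]#[C:1]c1ncco1` is terminal, with C2 bearing one hydrogen and triple-bonded to C1. C1 bears an oxazole ring, attached at the ring carbon that stands between the ring oxygen and the ring nitrogen. The new bonds pair the atoms in one definite way: the methylene carbon C7 bonds to the terminal carbon C2, and the propanoyl-bearing N9 bonds to the oxazole-bearing C1. In the product `CCC(=O)[N:9]1[C:1](c2ncco2)=[CH:2][CH2:7][N:5]1C`, a neutral molecule with no formal charges, these two bonds close a five-membered ring of N9, N5, C7, C2 and C1. C7-N5 drops to a single bond. C2-C1 stands as the one double bond of the new ring.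

Each reaction energy is taken between the separate, relaxed molecules of the two sides; all energies are electronic energies in the gas phase; the geometries come from B3LYP-D3(BJ)/def2-SVP and stay the same at both levels.

At B3LYP-D3(BJ)/def2-SVP this step's reaction energy is -65.5 kcal/mol; at B3LYP-D3(BJ)/def2-TZVP it is -57.0 kcal/mol; the shift is +8.5 kcal/mol.

Over 448 counted steps of this class, the same change of level shifts the reaction energy by +9.2 kcal/mol in the median, by +8.2 kcal/mol to +10.2 kcal/mol in eight of ten; this step is not among those counted; it lies inside that span.

As to a further step of the class, the reaction energy at B3LYP-D3(BJ)/def2-TZVP is estimated as the one at B3LYP-D3(BJ)/def2-SVP plus 9.2 kcal/mol; 1.0 kcal/mol is the margin (how far that span reaches from its median); it is the shift's spread that the margin measures: how near either level comes to the true value is another matter.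

Worked on this step, -65.5 kcal/mol plus 9.2 kcal/mol makes -56.3 kcal/mol; the calculation at B3LYP-D3(BJ)/def2-TZVP has -57.0 kcal/mol; the difference, 0.7 kcal/mol, is inside the margin; taken over unchanged, the value at B3LYP-D3(BJ)/def2-SVP would lie 8.5 kcal/mol from the one at B3LYP-D3(BJ)/def2-TZVP.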